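We begin with a ring of five atoms: at the saddle point of this step the reacting atoms form it, and the bonds change inside it. The step as drawn is `[CH2:7]=[N+:9]=[N-:6].COc1ccc(S(=O)(=O)[C:1]#[N:8])cc1>>COc1ccc(S(=O)(=O)[C:1]2=[N:8][N:6]=[N:9][CH2:7]2)cc1`. As drawn, from left to right, this step is a 1,3-dipolar cycloaddition of a diazo compound to a nitrile.

Let us read the structures. The diazo compound `[CH2:7]=[N+:9]=[N-:6]` brings C7, its methylene carbon, with N9 and N6. The other molecule, `COc1ccc(S(=O)(=O)[C:1]#[N:8])cc1`, brings C1 and N8, the carbon and the nitrogen of the cyano group on the sulfonyl sulfur. Going round the ring from C7 we pass N9, N6, N8 and C1, and C1 closes back onto C7. On the right of the arrow, C7-C1 forms between the two carbons, and N6-N8 forms between the two end nitrogens. C7-N9 drops to a single bond. C1-N8 is drawn triple on the left and double on the right. The benzene ring with its methoxy group stays as drawn, and C1 keeps its bond to sulfur.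

The saddle point and the minima on both sides are optimised at B3LYP-D3(BJ)/def2-SVP in the gas phase. Every other level is a single point on those geometries: ωB97X-D/def2-SVP and ωB97X-D/def2-TZVP. So we have questions on the board. How high is this saddle point at each level? How far apart are the numbers? What energy lies between the two sides of the arrow?

Before any number we fix the convention: barriers are counted from the separated molecules; unless something else is named they are given in electronic energy, in the gas phase, at B3LYP-D3(BJ)/def2-SVP. We change the functional and keep the basis set, and going from B3LYP-D3(BJ)/def2-SVP to ωB97X-D/def2-SVP//B3LYP-D3(BJ)/def2-SVP, in electronic energy in the gas phase, raises the barrier, counted from the separated molecules, by 3.2 kcal/mol. We now change the basis set as well, and going from B3LYP-D3(BJ)/def2-SVP to ωB97X-D/def2-TZVP//B3LYP-D3(BJ)/def2-SVP, in electronic energy in the gas phase, raises the barrier, counted from the separated molecules, by 7.3 kcal/mol.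

Now to the barriers themselves. With the saddle point and the minima on both sides kept as optimised at B3LYP-D3(BJ)/def2-SVP, the barrier in electronic energy above the separated molecules in the gas phase comes to 1.5 kcal/mol at B3LYP-D3(BJ)/def2-SVP, 4.7 kcal/mol at ωB97X-D/def2-SVP and 8.8 kcal/mol at ωB97X-D/def2-TZVP.

Next we turn to the two sides of the arrow. The calculation puts a reaction energy of -21.5 kcal/mol in electronic energy between the separate, relaxed molecules of the two sides at B3LYP-D3(BJ)/def2-SVP in the gas phase between them. Next comes a reaction energy of -26.0 kcal/mol in electronic energy between the separate, relaxed molecules of the two sides at ωB97X-D/def2-SVP//B3LYP-D3(BJ)/def2-SVP in the gas phase, and then a reaction energy of -22.4 kcal/mol in electronic energy between the separate, relaxed molecules of the two sides at ωB97X-D/def2-TZVP//B3LYP-D3(BJ)/def2-SVP in the gas phase.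

One more question stays on the board: what changes if we start from the two molecules in contact? Here we have a barrier of 7.9 kcal/mol in electronic energy above the complex of the two partners at B3LYP-D3(BJ)/def2-SVP in the gas phase. Counted from the complex of the two partners the barrier in electronic energy at B3LYP-D3(BJ)/def2-SVP in the gas phase is 6.4 kcal/mol higher than counted from the separated molecules. The depth of the complex is no sharp number here: in a double-zeta basis close partners borrow each other's basis functions, and that lowers both the complex and the transition state by a few kcal/mol against the separated molecules.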